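In `CC(=O)c1cccc(-[n:9]2[n:4][c:7](C)[o:8][c:5]2=O)c1>>CC(=O)c1cccc([N-:9][N+:4]#[C:7]C)c1.O=[C:5]=[O:8]`, the bonds to be broken are C7-O8 and N9-C5. As drawn, from left to right, this step is a loss of carbon dioxide from a 1,3,4-oxadiazol-2(3H)-one to a nitrile imine. One molecule stands on the left and two on the right, and no bond forms between atoms that are apart in the reactant. The reactant `CC(=O)c1cccc(-[n:9]2[n:4][c:7](C)[o:8][c:5]2=O)c1` carries one five-membered ring, made up of N9, N4, C7, O8 and C5, and it is drawn with no formal charges. Going round that ring, N9 is joined to N4 and to C5, N4 is drawn with a double bond to C7, C7 is joined to O8, and O8 closes the ring at C5. Besides its two ring neighbours, C5 bears a carbonyl oxygen outside the ring, so all three atoms bonded to C5 are heteroatoms. C7 bears a methyl group. N9 bears a benzene ring, and that benzene ring carries an acetyl group meta to N9; the acetyl group holds none of the bonds that change. Breaking C7-O8 and N9-C5 opens the five-membered ring: C5 and O8 depart with the carbonyl oxygen, and N9, N4 and C7 remain as an open chain of three atoms. C5-O8 rises to a double bond, which gives `O=C=O`. In the other product, `C[C:7]#[N+:4][N-:9]c1cccc(C(C)=O)c1`, C7-N4 is drawn as a triple bond, N4 bears a formal positive charge and N9 a formal negative charge. Barriers from the reactant at its lowest located minimum, in electronic energy, in the gas phase, on geometries optimised at B3LYP-D3(BJ)/def2-SVP. -2.6 kcal/mol: by so much this step's barrier moves from B3LYP-D3(BJ)/def2-SVP, 53.6 kcal/mol, to B3LYP-D3(BJ)/def2-TZVP, 51.0 kcal/mol. Of its class 35 steps are computed alike: for them that move has a median of -2.8 kcal/mol, and eight of ten lie between -3.3 kcal/mol and -2.5 kcal/mol: this step lies inside that span. What to allow for on a next step of this class computed alike: 0.5 kcal/mol around the barrier at B3LYP-D3(BJ)/def2-SVP with the class's median added, as in eight of ten or more of these steps. On this step itself 53.6 kcal/mol with the median added gives 50.8 kcal/mol, 0.2 kcal/mol from the 51.0 kcal/mol at B3LYP-D3(BJ)/def2-TZVP: within that allowance.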